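The phenyl member: `C[C:1](=[O:6])/[CH:2]=[C:7](/c1ccccc1)[CH3:4]>>C/[C:1]([OH:6])=[CH:2]/[C:7](c1ccccc1)=[CH2:4]`

The isopropoxy member: `CC(C)O/[C:7](=[CH:2]/[C:1](C)=[O:6])[CH3:4]>>CC(C)O[C:7](/[CH:2]=[C:1](/C)[OH:6])=[CH2:4]`

One class holds both reactions shown: taken from left to right as drawn, either one is a [1,5] sigmatropic shift of hydrogen from a methyl group, cis to the carbonyl group, to the oxygen of an enone or enal, giving a dienol.

The same chain of atoms carries the change in both reactions: O6, C1, C2, C7 and C4, with H4 on C4. The left-hand side of each reaction is a ketone with a carbon-carbon double bond next to its carbonyl group, and C4 is a methyl carbon. The right-hand side of each is a dienol, in which O6 is a hydroxyl oxygen and C4 is a methylene end. H4-O6 forms and H4-C4 breaks. C4-C7 rises to a double bond, and C2-C1 rises to a double bond. C7-C2 drops to a single bond, and C1-O6 drops to a single bond.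

One group tells the two members apart: the phenyl member has a phenyl ring on C7, and the isopropoxy member has an isopropoxy group, bound to C7 through its oxygen. On both sides of each reaction, this group stands directly on C7, an atom whose bonds change. On the left-hand side, C7 holds it at one end of the carbon-carbon double bond to C2. On the right-hand side, C7 holds it at the inner end of the double bond to C4. C2 and C4 are next to C7, and C1 is one atom further off.

Two reaction energies within 1.0 kcal/mol of each other are too close to call; otherwise the more negative one is named as the lower; right-hand side less left-hand side, taken between the reactant and the product, each at its lowest located minimum: that is either member's reaction energy; reactants and products keep the structures optimised at B3LYP-D3(BJ)/def2-SVP, at whichever level their energy is computed; gas phase and electronic energy are common to the four reaction energies.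

The reaction energies at B3LYP/def2-SVP are 11.2 kcal/mol (the phenyl member) and 9.4 kcal/mol (the isopropoxy member); the difference comes to 1.8 kcal/mol, and the lower value belongs to the isopropoxy member.

At B3LYP-D3(BJ)/def2-SVP the phenyl member shows a reaction energy of 9.8 kcal/mol, the isopropoxy member one of 9.1 kcal/mol: a difference of 0.7 kcal/mol, too close to call.

The difference, the isopropoxy member's reaction energy less the phenyl member's, is what a formal exchange would cost or give: the isopropoxy member's reaction forwards together with the phenyl member's backwards.

The phenyl member's reaction energy shifts by -1.4 kcal/mol between B3LYP/def2-SVP and B3LYP-D3(BJ)/def2-SVP; the isopropoxy member's shifts by -0.3 kcal/mol; with its sign, the difference is -1.8 kcal/mol before and -0.7 kcal/mol after the change, 1.1 kcal/mol apart.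

For 75 pairs from 67 reactions of the class, a reaction energy shifts by 0.4 kcal/mol in the median, a difference by 0.4 kcal/mol (sizes only); eight in ten differences change by 1.0 kcal/mol at most; of 49 pairs with a lower member at B3LYP/def2-SVP, that member is still the lower at B3LYP-D3(BJ)/def2-SVP in 34, the other one in none, and the call is too close in 15; this pair was itself counted.

In the case of one more pair from this class, carry the difference at B3LYP/def2-SVP over unchanged; eight times out of ten the difference at B3LYP-D3(BJ)/def2-SVP lies within 1.0 kcal/mol of that; the ranking is kept in 34 of 49 ranked pairs; here the difference is no steadier than a single reaction energy, whose median shift is 0.4 kcal/mol against 0.4 kcal/mol; whether either level is right in itself, these counts do not say.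

Held against that rule, this pair's difference changes by 1.1 kcal/mol, outside the rule's 1.0 kcal/mol; at B3LYP/def2-SVP the lower reaction energy belongs to the isopropoxy member; at B3LYP-D3(BJ)/def2-SVP the call is too close.

How often such an estimate holds was counted on some computed cases of the class; for further cases it may hold less often.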